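How should I read the ring opening of this thiopyran, and what barrier do I give it?

Start with the drawing, `C[C:6]1(C)[S:2][CH:7]=[CH:8][CH:3]=[C:5]1c1c(F)c(F)c(F)c(F)c1F>>C[C:6](C)=[C:5](c1c(F)c(F)c(F)c(F)c1F)/[CH:3]=[CH:8]\[CH:7]=[S:2]`: two methyl groups sit on C6, and a pentafluorophenyl ring sits next to them on C5.

The step drawn here, read from left to right, is a six-electron ring opening of a 2H-thiopyran, in which the bond from sulfur to the saturated ring carbon breaks, to an open-chain thiocarbonyl compound with a cis middle double bond.

Take the reactant in order. Its sulfur ring has six atoms, which run S2, C6, C5, C3, C8, C7 and back to S2. C6 is the saturated ring carbon: it is bonded to S2, to C5 and to its two methyl groups, and it bears no hydrogen. S2 carries no substituent and has a single bond to each of its two ring neighbours, C6 and C7. The ring holds two carbon-carbon double bonds, C5-C3 and C8-C7, joined through the single bond C3-C8. C3, C8 and C7 each carry one hydrogen. The six electrons of the step are, as drawn, the pairs of S2-C6, C5-C3 and C8-C7.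

Now the changes, which give the open chain. S2-C6 breaks. S2-C7 rises to a double bond, leaving S2 a terminal atom bonded to C7 alone. C6-C5 rises to a double bond, making C6 an alkene end with two methyl groups. C3-C8 rises to a double bond, the middle double bond of the chain. C5-C3 drops to a single bond, and C8-C7 drops to a single bond.

One level throughout, B3LYP-D3(BJ)/def2-SVP, geometries and harmonic frequencies included; 298.15 K, an ideal gas at 1 atm; in this class one molecule passes through the saddle point; each barrier is taken from the reactant at its lowest located minimum. Three terms lead from the electronic barrier to the free energy of activation: zero-point energy, thermal enthalpy, and minus the temperature times the entropy, each as a change. The electronic barrier of this step, 22.2 kcal/mol, becomes 20.8 kcal/mol in free energy: the correction amounts to -1.4 kcal/mol. Taken alone the entropy term amounts to -0.1 kcal/mol; with one molecule, translation is kept and rotation nearly so, and what changes is vibration. -1.6 kcal/mol is the median correction over 53 of the class's steps, and -2.2 kcal/mol to -1.4 kcal/mol holds four in five of them; the step told here lies at the upper end of that range. A margin of 0.6 kcal/mol around the electronic barrier less 1.6 kcal/mol took in at least four in five of these steps: keep it for a further step. On this step the rule predicts 20.6 kcal/mol, the calculation finds 20.8 kcal/mol, 0.2 kcal/mol away, inside the margin. On the same geometries the more reliable ωB97M-V/def2-TZVP gives this step an electronic barrier of 30.2 kcal/mol.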